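Faced with `COC(=O)[C@:7]12C[C@](C)([N+](=O)[O-])[C@H:8]([CH:5]=[N:9]1)[N:2]=[N:3]2>>COC(=O)[C:7]1=[N:9][CH:5]=[CH:8][C@@](C)([N+](=O)[O-])C1.[N:2]#[N:3]`, the forecaster reasoned that the stability of the departing dinitrogen would drive the loss strongly. As drawn, from left to right, this step is a retro-Diels-Alder loss of dinitrogen from the bicyclic adduct of an azine and an alkene. In the reactant the bridge of N2 and N3 links C7 and C8. C7 carries the ester group and is bonded to N9, while C5 and N9 are joined by a double bond. A carbon bearing a methyl group and a nitro group stands next to C8, and a methylene group links that carbon to C7. C7-N3 and N2-C8 break, and N2 and N3 leave as dinitrogen. C7-N9 rises to a double bond, C8-C5 rises to a double bond, and C5-N9 drops to a single bond.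

The forecaster reasoned that the cost would be paid up front in stretching two carbon-nitrogen bonds before the new pi system had formed. The imine already in the ring should let that pi system build in an orderly way, and this order was expected to hold the barrier down. The two ends were expected to differ. The forecaster reasoned that conjugation and substitution at C7 would stabilize a developing radical or partial charge there, so C7-N3 should be the more advanced bond. C8 was thought to gain its stabilization only as the imine shifted into the diene, so N2-C8 should lag. It pictured C7-N3 as the longer of the two at the transition state. The forecaster concluded that the transition state would be central because the triple bond of dinitrogen would still be unformed and the ring still puckered.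

In the calculation, the path runs in one stage. The carbon-nitrogen bond at the ester-bearing carbon appears as C7-N3 at 1.53 Å at the reactant end of the path and then as C7-N3 at 1.86 Å at the transition state. The forecast of 2.15 Å for C7-N3 is 0.29 Å longer than the calculated value. The bond at the other bridgehead stands as N2-C8 at 1.51 Å at the reactant end of the path and subsequently as N2-C8 at 1.76 Å at the transition state. The forecast of 1.95 Å for N2-C8 is 0.19 Å longer than the calculated value. Set side by side, C7-N3 at the transition state, 1.86 Å, is longer than N2-C8, 1.76 Å.

Energy is the next question. What follows is enthalpy at ωB97M-V/def2-TZVP on geometries from B3LYP-D3(BJ)/def2-SVP in the gas phase wherever nothing else is named, with each barrier counted from the minimum at the reactant end of the path. The step as drawn comes with a reaction energy in enthalpy between the minima at the two ends of the path at ωB97M-V/def2-TZVP//B3LYP-D3(BJ)/def2-SVP in the gas phase that comes to -39.3 kcal/mol. The continuum models enter next. Going from the gas phase to the SMD (solvation model based on density) continuum model of acetonitrile at B3LYP-D3(BJ)/def2-SVP, in electronic energy, raises the barrier, counted from the reactant at its lowest located minimum, by 1.3 kcal/mol. For the other medium, going from the gas phase to the SMD (solvation model based on density) continuum model of toluene at B3LYP-D3(BJ)/def2-SVP, in electronic energy, moves the barrier, counted from the reactant at its lowest located minimum, by 0.5 kcal/mol, which counts as about the same. The height of the saddle point remains. Keeping the structures of the saddle point and of the minima on both sides as B3LYP-D3(BJ)/def2-SVP gave them, the barrier in enthalpy above the minimum at the reactant end of the path in the gas phase is 4.4 kcal/mol at B3LYP-D3(BJ)/def2-SVP, 7.8 kcal/mol at PBE0-D3(BJ)/def2-SVP, 7.0 kcal/mol at PBE0-D3(BJ)/def2-TZVP, 9.4 kcal/mol at ωB97X-D/def2-SVP and 8.6 kcal/mol at ωB97M-V/def2-TZVP. The blind forecast of 31.0 kcal/mol for the barrier in enthalpy above the minimum at the reactant end of the path at ωB97M-V/def2-TZVP//B3LYP-D3(BJ)/def2-SVP in the gas phase lies 22.4 kcal/mol over the calculated value.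

What is left is the bonding at the saddle point. Bond orders are Wiberg bond orders in the IAO basis and charges are IAO charges, at B3LYP-D3(BJ)/def2-SVP. For the two bonds that break, the bond order of N2-C8 at the transition state, 0.63, is larger than that of C7-N3, 0.54. Around the ring the calculation shows a C7-N9 bond order of 1.25 at the transition state, a C8-C5 bond order of 1.19 and a C5-N9 bond order of 1.62. Between the departing nitrogens stands an N3-N2 bond order of 2.32. C7-N3 has made 40% of its change in bond order, and N2-C8 has made 32% of its change in bond order. On average the two breaking bonds stand at 36% of their change in bond order. The blind forecast that the transition state would be central does not hold: the transition state is early.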